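`CO[C:8](=O)[C@:9]1(C)[CH:7]=[CH:6][C:1](C2CCC2)=[CH:4]1>>CO[C:8](=O)[C@@H:4]1[C:9](C)=[CH:7][CH:6]=[C:1]1C1CCC1`

`CO[C:8](=O)[C@@:9]1(C)[CH:7]=[CH:6][C:1](c2cc(F)cc(F)c2)=[CH:4]1>>CO[C:8](=O)[C@H:4]1[C:9](C)=[CH:7][CH:6]=[C:1]1c1cc(F)cc(F)c1`

Taken from left to right as drawn, the one reaction is a [1,5]-sigmatropic shift of an acyl group around a cyclopentadiene ring and so is the other.

One group is all that differs between the two reactions: on C1 the cyclobutyl member carries a cyclobutyl ring, and the 3,5-difluorophenyl member carries a 3,5-difluorophenyl ring.

Left-hand side, in both members: a cyclopentadiene whose saturated ring carbon is C9, holding a methyl group and the methyl ester, the ester bound through its carbonyl carbon C8. C4-C1 and C6-C7 are the ring double bonds here.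

Right-hand side, in both members: an isomer with C4 as the saturated ring carbon, bearing a hydrogen and the ester through C8.

Bonds between the two sides: C8-C4 forms and C8-C9 breaks. In the ring, C9-C7 and C1-C6 rise to double bonds, and C4-C1 and C6-C7 drop to single bonds.

Where the changed group sits: on C1 on both sides, bound through one of its own ring carbons. C1 is itself an atom whose ring bonds change. It is also next to C4, the atom that holds the ester on the right-hand side, and C4 lies between C1 and C9. The two fluorines of the 3,5-difluorophenyl group stand further off, each on a ring carbon two bonds from the carbon bound to C1.

Two reaction energies within 1.0 kcal/mol of each other are too close to call; otherwise the more negative one is named as the lower; a reaction energy is, for both members, the difference between the reactant and the product, each at its lowest located minimum, left-hand side subtracted from right-hand side; the four reaction energies are electronic energies, computed at B3LYP-D3(BJ)/def2-SVP; the structures of reactants and products were optimised once, in the gas phase, and both media use them.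

In the gas phase, -5.0 kcal/mol is computed as the reaction energy of the cyclobutyl member, -6.8 kcal/mol as that of the 3,5-difluorophenyl member: the 3,5-difluorophenyl member is lower in reaction energy by 1.8 kcal/mol.

The reaction energies in a conductor-like polarizable continuum model of acetonitrile are -4.9 kcal/mol (the cyclobutyl member) and -7.2 kcal/mol (the 3,5-difluorophenyl member): the 3,5-difluorophenyl member is lower in reaction energy by 2.3 kcal/mol.

The 3,5-difluorophenyl member's reaction energy less the cyclobutyl member's equals the energy of an exchange on paper, in which the 3,5-difluorophenyl member's reaction runs forwards and the cyclobutyl member's backwards.

The step from the gas phase to the conductor-like model of acetonitrile changes the reaction energy of the cyclobutyl member by +0.1 kcal/mol and that of the 3,5-difluorophenyl member by -0.4 kcal/mol; the difference reads -1.8 kcal/mol in the gas phase and -2.3 kcal/mol in the conductor-like model of acetonitrile and so changes by 0.5 kcal/mol.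

The count for this class covers 126 pairs built from 121 reactions: a pair's difference changes by a median of 0.2 kcal/mol, against 0.3 kcal/mol for a reaction energy alone, both as sizes; in eight pairs out of ten the change is 0.6 kcal/mol or less; a lower member can be named in the gas phase in 60 pairs: in the conductor-like model of acetonitrile the same member is lower in 53, the other in none, and the call is too close in 7; this pair is part of that count.

Given a further pair from this class, the difference in the gas phase is kept as the estimate in the conductor-like model of acetonitrile, with 0.6 kcal/mol either way covering eight cases out of ten; of the 60 ranked pairs the ranking survives in 53; single reaction energies are shifted more, but less than twice as much: 0.3 kcal/mol against 0.2 kcal/mol in the median; agreement between the two settings is counted; the accuracy of the continuum model is a separate matter.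

Held against that rule, this pair's difference changes by 0.5 kcal/mol, within the rule's 0.6 kcal/mol; in the gas phase as in the conductor-like model of acetonitrile, the lower reaction energy belongs to the 3,5-difluorophenyl member.

How often such an estimate holds was counted on some computed cases of the class; for further cases it may hold less often.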